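What does exchanging the 2-furyl group for the methoxymethyl group do to the barrier of the ring closure between a diene and an aldehyde, and what do the two transition states look like?

The 2-furyl member is drawn as `C/[CH:1]=[CH:3]/[CH:7]=[CH:4]/C.c1coc(C[CH:5]=[O:9])c1>>C[C@H:1]1[CH:3]=[CH:7][C@@H:4](C)[O:9][C@H:5]1Cc1ccco1`. The diene `C/[CH:1]=[CH:3]/[CH:7]=[CH:4]/C` carries a methyl group on each of its end carbons, C1 and C4. The aldehyde `[O:9]=[CH:5]Cc1ccco1` has its carbonyl carbon C5 joined to a methylene group, and that methylene group carries the 2-furyl ring. In the other member the diene stays the same and the aldehyde is `COCC[CH:5]=[O:9]`, where the same methylene position carries the methoxymethyl group. The changed group stands one carbon beyond C5. C1-C5 forms and C4-O9 forms, closing a ring of six atoms. C5-O9 drops to a single bond, C1-C3 and C7-C4 each drop to a single bond, and C3-C7 rises to a double bond.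

The forecaster reasoned that the methylene link would keep both groups out of conjugation with the carbonyl. The forecaster thought that shape would matter most. It reasoned that a flat furan ring could lie along the diene and gain attractive contact. It reasoned that the flexible chain would offer less polarizable surface and would pay some price to fold back. The forecaster expected the 2-furyl member to have the lower barrier, and it guessed a size for the gap.

Unless something else is named, an energy here is an electronic energy at ωB97M-V/def2-TZVP on geometries from B3LYP-D3(BJ)/def2-SVP in the gas phase and a barrier is counted from the separated molecules. The blind forecast that the 2-furyl member would have the lower barrier holds: the barrier in electronic energy above the separated molecules at ωB97M-V/def2-TZVP//B3LYP-D3(BJ)/def2-SVP in the gas phase for the methoxymethyl member, 24.7 kcal/mol, is higher than that for the 2-furyl member, 22.3 kcal/mol. On the size of the difference, the blind forecast of 1.5 kcal/mol for the gap by which the 2-furyl member would lie below the other, both barriers taken in electronic energy above the separated molecules at ωB97M-V/def2-TZVP//B3LYP-D3(BJ)/def2-SVP in the gas phase, came out 0.9 kcal/mol too small, which counts as a hit. For the exchange of the two groups, the barrier in electronic energy above the separated molecules at ωB97M-V/def2-TZVP//B3LYP-D3(BJ)/def2-SVP in the gas phase of the 2-furyl member lies 2.4 kcal/mol below that of the methoxymethyl member.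

Now for each member's transition state, endo in both, with the reacting atoms in a ring of six atoms. Bond orders are Wiberg bond orders in the IAO basis and charges are IAO charges, at B3LYP-D3(BJ)/def2-SVP. The changed group hangs beyond C5. The bond to ask about next is C1-C5, then C4-O9, with the charges on the reacting atoms beside them. The two members are about the same in the C1-C5 distance, the C4-O9 distance, the charge on C1, the charge on C4, the charge on C5 and the charge on O9, all at the transition state. Along the path, the transition state is central in both members.

The step ends at the products `C[C@@H]1C=C[C@H](C)[C@H](Cc2ccco2)O1` and `COCC[C@@H]1O[C@H](C)C=C[C@@H]1C`. The reaction energy in electronic energy between the separate, relaxed molecules of the two sides at ωB97M-V/def2-TZVP//B3LYP-D3(BJ)/def2-SVP in the gas phase for the 2-furyl member, -29.3 kcal/mol, is lower than that for the methoxymethyl member, -26.4 kcal/mol. A second pair of barriers closes the comparison. The barrier in electronic energy above the separated molecules at B3LYP-D3(BJ)/def2-SVP in the gas phase for the methoxymethyl member, 20.2 kcal/mol, is higher than that for the 2-furyl member, 18.3 kcal/mol.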